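What happens along the path of `C/[N+:1]([CH2-:8])=[CH:9]/C.COC(=O)C[C:6]#[C:7]C>>COC(=O)C[C:6]1=[C:7](C)[CH2:8][N:1](C)[C@@H:9]1C`, and how high is its barrier?

Start with the bonds that have to be made. Two bonds form, C9-C6 and C8-C7, and the drawing marks no bond as broken outright. C9-N1 drops to a single bond, and the triple bond C6-C7 ends up as a double bond. Now read the two partners. In `C/[N+:1]([CH2-:8])=[CH:9]/C`, N1 bears a methyl group and the formal positive charge, C8 is the methylene end with the formal negative charge, and C9 is the other end, bearing a methyl group and one hydrogen. In `COC(=O)C[C:6]#[C:7]C`, C7 bears a methyl group, while C6 bears the methylene link to the ester group. That ester group keeps all its drawn bonds. So each end of the three-atom unit C8, N1, C9 finds one alkyne carbon: C9 goes to C6 and C8 goes to C7. The step drawn here, read from left to right, is a 1,3-dipolar cycloaddition of an azomethine ylide to an alkyne.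

The drawn product, `COC(=O)C[C:6]1=[C:7](C)[CH2:8][N:1](C)[C@@H:9]1C`, carries a ring of five atoms. In that ring N1 has three single bonds, and neither formal charge remains on the drawing. C9 now has four different neighbours. C6 still bears the side chain and C7 its methyl group, with the double bond C6-C7 between them.

Now we walk along the path from the reactant end. For every number that comes, unless something else is named, barriers are counted from the complex of the two partners and given in electronic energy, in the gas phase, at B3LYP-D3(BJ)/def2-SVP. For the bonds, charges are IAO charges and bond orders are Wiberg bond orders in the IAO basis.

At the atom pairs C9-C6 and C8-C7, the point at 25% of the stretch of the path in which the bonds change has an electronic energy at B3LYP-D3(BJ)/def2-SVP in the gas phase of 7.2 kcal/mol above the complex of the two partners, with 2.56 Å for C9-C6 (bond order 0.17), 2.49 Å for C8-C7 (0.19).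

Where does the transition state lie? The transition state is reached at 29% of the stretch of the path in which the bonds change.

And how high is it? The calculation finds a 7.4 kcal/mol barrier above the complex of the two partners, in electronic energy at B3LYP-D3(BJ)/def2-SVP in the gas phase. Beside that figure stands an 8.6 kcal/mol barrier above the complex of the two partners, in electronic energy at ωB97M-V/def2-TZVP//B3LYP-D3(BJ)/def2-SVP in the gas phase.

How far have the two forming bonds come at that saddle point? The two forming bonds have made 22% of their change in bond order at the transition state, on average: by that measure (under 40% early, over 60% late) it is early; where it lies on the way, in per cent of the stretch, is another measure. Along the path the bonds change in one stage.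

Back at C9-C6 and C8-C7, the point at 100% of the stretch of the path in which the bonds change has an electronic energy at B3LYP-D3(BJ)/def2-SVP in the gas phase of 57.2 kcal/mol below the complex of the two partners, with 1.61 Å for C9-C6 (bond order 0.94), 1.57 Å for C8-C7 (0.97). At 100% of that stretch the path is not yet at its end: the energy there lies 17.9 kcal/mol above the minimum at the product end of the path. Over the whole step, the calculation puts a -75.1 kcal/mol reaction energy between the minima at the two ends of the path, in electronic energy at B3LYP-D3(BJ)/def2-SVP in the gas phase.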